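Every bond stays in place through this step, and the last drawing is the first drawing again, and that is where my answer to your question about what these two turns cost begins. Take `c1[cH:7][c:6](-[c:5]2[cH:8]c(Cl)cc[c:2]2OCc2ccccc2)[n:3](-[c:4]2cc(C(O)=O)ccc2OCC)c1C`, molecule A, and `C[S@+:13]([O-])[c:11]1ccc[cH:15][c:18]1-[n:14]1[c:12](-[c:16]2ccncc2)c(-c2ccc(F)cc2)n[cH:17]1`, molecule B. Each shows a turn about the bond linking two aromatic rings, through the flat form. In both, the turning bond joins a five-membered ring to a benzene ring. The source of both energies and geometries is OrbMol v2, a neural network potential. The axes also differ in kind: C6-C5 joins carbon to carbon and leaves a pyrrole ring, while N14-C18 joins nitrogen to carbon and leaves an imidazole ring. The flanking groups follow one pattern on both axes, with an aryl ring on the five-membered side and a heteroatom group on the benzene side, an ether in one drawing and a methyl sulfinyl group in the other.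

Begin with the first drawing and read its flanks. Around C6-C5 of molecule A, C2 bears an ether oxygen, C8 bears a hydrogen, N3 bears an aryl ring and C7 bears a hydrogen. At the saddle point N3 of molecule A faces C8 and C7 faces C2. The twist of one ring against the other of molecule A moves from about 45° through 4° at the transition state to about 50°. Where N3 of molecule A passes C8, C4···H8 closes to 2.22 Å at the saddle. The zero is the starting form, in gas-phase electronic energy. This passage through the plane costs a climb of 6.6 kcal/mol to the saddle point for molecule A. Each barrier comes from one starting conformer only. Counted from the start, the final form of molecule A is 2.3 kcal/mol higher.

Now walk through the second drawing in the same order. Of the four atoms beside the axis of molecule B, C12 bears an aryl ring, C17 bears a hydrogen, C11 bears a sulfur substituent and C15 bears a hydrogen. In the flat form of molecule B C12 lines up with C15, and C17 with C11. The angle between the two ring planes of molecule B reads 3° in the transition state, against about 85° at the start and about 65° at the end. On the edge where C12 of molecule B faces C15, the closest contact at the transition state is C16···H15 at 2.19 Å. At the saddle point, where C17 of molecule B meets C11, H17···S13 is down to 2.28 Å. N14-C18 of molecule B moves from 1.43 Å through 1.44 Å at the saddle point to 1.43 Å. The same walk asks for a barrier of 12.4 kcal/mol for molecule B. One way over the top was located for each molecule, and more may exist. The end minus the start of molecule B comes to 0.7 kcal/mol, and the two count as level. The potential was fitted to ωB97M-V with def2-TZVPD.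

Put the two climbs side by side and you have your answer. From molecule A to molecule B the barrier goes up by 5.8 kcal/mol. Keep one caution in mind: a carboxylic acid on the aryl ring of the first drawing and a fluorophenyl ring on the imidazole of the second sit well away from the turning bond. These molecules differ in more than the groups next to the axis.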